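Both reacting atoms sit in one molecule, and the groups around them can be read directly from the drawing: `O=C(c1cc2C(N(Cc3ccccc3)C(=O)c2cc1)=O)N(C[CH:2]=[CH2:3])c1c(ccc([c:7]1)Cl)C(=O)O>>C(=O)(c1ccc2C(N(Cc3ccccc3)C(=O)c2c1)=O)N1c2c(C(=O)O)ccc(Cl)[c:7]2[C@@H:2]([CH2:3])C1`. In the reactant, C7 is the ring carbon with the open valence. One neighbour bears the chlorine and the other bears the amide nitrogen, and the carbon carrying the carboxylic acid group lies next to that nitrogen-bearing carbon. The nitrogen carries two further substituents: a carbonyl group linked to the benzyl-substituted imide ring system, and the allyl group. In the allyl group, a methylene joins the nitrogen to C2, the inner alkene carbon, and C3 is the terminal alkene carbon.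

As drawn, the step is a five-membered ring closure by an aryl radical onto an allyl group.

Across the drawn step, C2-C7 forms and C3-C2 turns into a single bond. In the product, C2 is a ring atom and C3 is an exocyclic methylene carrying the open valence. How close are C2 and C7 in the transition state, and how far has C3-C2 moved from its length in the reactant? The optimised structure has C2-C7 at 2.33 Å at the transition state, alongside C3-C2 measuring 1.34 Å in the transition state. The two outer pictures supply the reference values for the alkene bond: C3-C2 measuring 1.33 Å at the start of the path and C3-C2 measuring 1.48 Å at the path's end. The product structure also has a C2-C7 length of 1.52 Å at the end of the path.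

The remaining questions concern energy. Here, the measure is gas-phase electronic energy, from the reactant-side minimum. Coordinates and energies were taken from a neural network potential, OrbMol v2. How high is the barrier to this step? The computation yields a 1.2 kcal/mol barrier. And what separates the two sides of the step? The answer is a reaction energy of -35.0 kcal/mol, between the minima at either end. The barrier belongs to a single starting conformer. The potential imitates ωB97M-V/def2-TZVPD.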